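What bonds change in the step `O=[C:2]=[C:8](F)F.COC(C[C:4]#[CH:1])OC>>COC(C[C:4]1=[CH:1][C:8](F)(F)[C:2]1=O)OC`, and what does its barrier say for a next step of its class?

Two fluorine atoms sit on C8 of the ketene, and its neighbour C2 carries the oxygen through a double bond; on the alkyne, C1 is the terminal carbon and bears a hydrogen atom, while C4 bears a methylene group that leads to a carbon with two methoxy groups. The step drawn here, read from left to right, is a [2+2] cycloaddition of a ketene with an alkyne to a cyclobutenone.

Two new bonds form between the molecules: C8-C1 joins the carbon with the fluorine atoms to the terminal alkyne carbon, and C2-C4 joins the carbon with the oxygen to the alkyne carbon with the side chain. C8-C2 drops to a single bond, and C4-C1 drops from a triple to a double bond. The product holds a four-membered ring of C1, C2, C4 and C8, in which C2 is a ketone carbon, C8 bears both fluorine atoms, and the double bond C4-C1 carries the side chain at C4 and the hydrogen atom at C1.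

Counted from the separated molecules: electronic energies, gas phase, geometries from B3LYP-D3(BJ)/def2-SVP throughout. At M06-2X/def2-TZVP this step's barrier is 6.7 kcal/mol, at ωB97M-V/def2-TZVP 6.8 kcal/mol: a move by +0.1 kcal/mol. Among the 102 steps of its class computed alike the median move is -0.8 kcal/mol; between -1.5 kcal/mol and 0.0 kcal/mol lie eight of ten: this step lies over the upper end of that span. Take what M06-2X/def2-TZVP gives for the barrier of a next step computed alike, add the class's median, and the result estimates the ωB97M-V/def2-TZVP barrier within an allowance of 0.8 kcal/mol: for eight of ten or more of the counted steps the allowance was enough. With no median added, this step's two barriers, 6.7 kcal/mol and 6.8 kcal/mol, are 0.1 kcal/mol apart; counting the median in, the sum is 5.9 kcal/mol, the distance 0.9 kcal/mol: outside the allowance; for this one step adding the median widens the miss. None of the 102 steps counted is this step.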